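Note to self on `CC(=O)/[CH:7]=[N+:8](/C)[O-:3].C1COC([C:5]#[N:6])O1>>CC(=O)[C@@H:7]1[N:8](C)[O:3][C:5](C2OCCO2)=[N:6]1`: the bonds to make are C7-N6 and O3-C5, and both are new. In the same step C7-N8 drops to a single bond, and N6-C5 goes from the triple bond of the cyano group to a double bond. Reading the left side: C7 carries a hydrogen and an acetyl group, N8 carries a methyl group and the formal positive charge, and O3 has the formal negative charge. On the other partner, C5 carries a five-membered ring with two oxygens. On the right, C7, N8, O3, C5 and N6 stand in one five-membered ring, and the formal charges are gone.

The step drawn here, read from left to right, is a 1,3-dipolar cycloaddition of a nitrone to a cyano group.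

So how high is the barrier of this step? And which number do I mean when I say "the barrier": what kind of energy, counted from where?

The convention to keep in mind: the level is ωB97M-V/def2-TZVP//B3LYP-D3(BJ)/def2-SVP in the gas phase, the energies are given in electronic energy and a barrier is counted from the separated molecules, unless something else is named. On that footing the calculation gives a barrier of 11.6 kcal/mol in electronic energy above the separated molecules at ωB97M-V/def2-TZVP//B3LYP-D3(BJ)/def2-SVP in the gas phase.

Now I walk through the kinds of energy, one at a time, for the same saddle point. Zero-point energy is the vibrational energy that a molecule keeps even in its lowest vibrational state. With it, the saddle point stands at a barrier of 12.9 kcal/mol in electronic energy with zero-point energy above the separated molecules at ωB97M-V/def2-TZVP//B3LYP-D3(BJ)/def2-SVP in the gas phase. Enthalpy comes next, with a barrier of 12.2 kcal/mol in enthalpy above the separated molecules at ωB97M-V/def2-TZVP//B3LYP-D3(BJ)/def2-SVP in the gas phase. Free energy then enters as a barrier of 26.3 kcal/mol in free energy (harmonic, 1 atm) above the separated molecules at ωB97M-V/def2-TZVP//B3LYP-D3(BJ)/def2-SVP in the gas phase. The low modes are the next thing to change, and that version reads as a barrier of 26.9 kcal/mol in free energy (low modes after Grimme, 1 atm) above the separated molecules at ωB97M-V/def2-TZVP//B3LYP-D3(BJ)/def2-SVP in the gas phase. Then comes the standard state, first for the harmonic treatment, with a barrier of 24.4 kcal/mol in free energy (harmonic, 1 M) above the separated molecules at ωB97M-V/def2-TZVP//B3LYP-D3(BJ)/def2-SVP in the gas phase. The Grimme treatment on the same standard state has a barrier of 25.0 kcal/mol in free energy (low modes after Grimme, 1 M) above the separated molecules at ωB97M-V/def2-TZVP//B3LYP-D3(BJ)/def2-SVP in the gas phase. As a shift, going from electronic energy to free energy (low modes after Grimme, 1 M) at B3LYP-D3(BJ)/def2-SVP in the gas phase raises the barrier, counted from the separated molecules, by 13.4 kcal/mol.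

Next question: where does the count begin? The calculation also has a barrier of 19.6 kcal/mol in electronic energy above the complex of the two partners at ωB97M-V/def2-TZVP//B3LYP-D3(BJ)/def2-SVP in the gas phase. The free-energy version of that count is a barrier of 22.0 kcal/mol in free energy (low modes after Grimme, 1 M) above the complex of the two partners at ωB97M-V/def2-TZVP//B3LYP-D3(BJ)/def2-SVP in the gas phase.

How far apart do the two zeros lie? Counted from the complex of the two partners the barrier in electronic energy at B3LYP-D3(BJ)/def2-SVP in the gas phase is 10.8 kcal/mol higher than counted from the separated molecules. The depth of the complex is no sharp number here: in a double-zeta basis close partners borrow each other's basis functions, and that lowers both the complex and the transition state by a few kcal/mol against the separated molecules.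

Now for where the step leads, from one end of the path to the other.

The step has a reaction energy that comes to -20.2 kcal/mol in electronic energy between the minima at the two ends of the path at ωB97M-V/def2-TZVP//B3LYP-D3(BJ)/def2-SVP in the gas phase.

The other level gives a reaction energy that comes to -14.8 kcal/mol in electronic energy between the minima at the two ends of the path at B3LYP-D3(BJ)/def2-SVP in the gas phase.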